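In `O=C[C:1]([CH:4]=[CH2:5])=[CH2:7].C/[N:8]=[CH:9]/c1ccncc1>>C[N:8]1[CH2:5][CH:4]=[C:1](C=O)[CH2:7][C@H:9]1c1ccncc1`, a formyl group sits on C1, the carbon that links the methylene end C7 to the vinyl unit C4-C5. The terminal carbons C5 and C7 carry hydrogens alone. On the other molecule, a methyl group sits on N8 and a pyridine ring on C9, the two atoms of the carbon-nitrogen double bond. As drawn, from left to right, this step is a hetero-Diels-Alder reaction of a diene with a heterodienophile. Two bonds form: C7-C9 and C5-N8. In the same step C1-C4 rises to a double bond, C7-C1 drops to a single bond, C4-C5 drops to a single bond, and C9-N8 drops to a single bond. A six-membered ring closes through N8, C5, C4, C1, C7 and C9. At the transition state the reacting atoms form a ring of six atoms, and its shape is exo.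

Three questions remain open. How high does the saddle point stand above the separated molecules? Does that height change from one level of theory to another? Where does the product lie relative to the reactants?

The level is ωB97M-V/def2-TZVP//B3LYP-D3(BJ)/def2-SVP in the gas phase, the energies are given in electronic energy and a barrier is counted from the separated molecules, unless something else is named. For this exo saddle point the calculation gives a barrier of 20.1 kcal/mol at ωB97M-V/def2-TZVP//B3LYP-D3(BJ)/def2-SVP in the gas phase, in electronic energy, above the separated molecules. The same structures can also be taken to other levels of theory. On the geometries optimised at B3LYP-D3(BJ)/def2-SVP, the saddle point's and those of the minima on both sides, the barrier in electronic energy above the separated molecules in the gas phase comes to 13.8 kcal/mol at B3LYP-D3(BJ)/def2-SVP, 14.1 kcal/mol at PBE0-D3(BJ)/def2-TZVP, 18.7 kcal/mol at ωB97X-D/6-311+G(d,p), 17.2 kcal/mol at ωB97X-D/def2-SVP and 20.1 kcal/mol at ωB97M-V/def2-TZVP. In the first comparison, from B3LYP-D3(BJ)/def2-SVP to PBE0-D3(BJ)/def2-TZVP//B3LYP-D3(BJ)/def2-SVP the barrier, counted from the separated molecules, moves by 0.3 kcal/mol: the two values count as about the same; both barriers are in electronic energy in the gas phase. In the second, from B3LYP-D3(BJ)/def2-SVP to ωB97X-D/6-311+G(d,p)//B3LYP-D3(BJ)/def2-SVP the barrier, counted from the separated molecules, rises by 4.9 kcal/mol; both barriers are in electronic energy in the gas phase. In the third, from B3LYP-D3(BJ)/def2-SVP to ωB97X-D/def2-SVP//B3LYP-D3(BJ)/def2-SVP the barrier, counted from the separated molecules, rises by 3.4 kcal/mol; both barriers are in electronic energy in the gas phase.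

The path ends at the ring product. The step has a reaction energy of -30.6 kcal/mol at B3LYP-D3(BJ)/def2-SVP in the gas phase, in electronic energy, between the minima at the two ends of the path. The same step shows a reaction energy of -32.4 kcal/mol at ωB97M-V/def2-TZVP//B3LYP-D3(BJ)/def2-SVP in the gas phase, in electronic energy, between the minima at the two ends of the path.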